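Both paths you meet today start from the same two molecules, the ylide `C/[N+:2]([CH2-:7])=[CH:5]/C` and the alkyne `CC(=O)OC[C:6]#[C:4]C`. What do you see in the ylide? N2 carries a methyl group and stands between two carbons: C7, a methylene end, and C5, which carries a methyl group and a double bond to N2. In the alkyne, C4 carries a methyl group, C6 carries the arm that ends in the acetate ester, and a triple bond joins the two.

What happens to these atoms on either path? C5 and C7 each take a new bond to one carbon of the alkyne, and C5, N2 and C7 join C4 and C6 in a ring of five atoms. Two bonds form. C5-N2 drops to a single bond. C4-C6 is drawn triple in the alkyne and double in the ring.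

Where, then, is the fork? It lies in which alkyne carbon goes to which end of the ylide. Path 1 is drawn as `C/[N+:2]([CH2-:7])=[CH:5]/C.CC(=O)OC[C:6]#[C:4]C>>CC(=O)OC[C:6]1=[C:4](C)[C@H:5](C)[N:2](C)[CH2:7]1`: C5-C4 and C7-C6 form, and the product is `CC(=O)OCC1=C(C)[C@H](C)N(C)C1`. Path 2 is drawn as `C/[N+:2]([CH2-:7])=[CH:5]/C.CC(=O)OC[C:6]#[C:4]C>>CC(=O)OC[C:6]1=[C:4](C)[CH2:7][N:2](C)[C@@H:5]1C`: C5-C6 and C7-C4 form, and the product is `CC(=O)OC[C:6]1=[C:4](C)[CH2:7][N:2](C)[C@@H:5]1C`. Read the two products and you see the difference: on path 1, C5 is bonded to C4, the ring carbon with the methyl group, while on path 2, C5 is bonded to C6, the ring carbon with the ester arm.

You will want a yardstick for these bonds: the charges are IAO charges and the bond orders are of Wiberg's kind, in the IAO basis, at B3LYP-D3(BJ)/def2-SVP. Now the open questions. How far have the new bonds come at each transition state? Does one new bond run ahead of its partner? How high is each barrier, and do the two barriers differ?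

Take path 1 and stop at its saddle point. C5-C4 has covered 22% of the way to its product bond order at the transition state of path 1, and C7-C6 has covered 20% of the way to its product bond order. Now cross to path 2, where the pairing of the carbons is swapped. C5-C6 has covered 20% of the way to its product bond order at the transition state of path 2, and C7-C4 has covered 22% of the way to its product bond order.

How high is the pass? Here you need the convention for the energies: unless something else is named, barriers are counted from the separated molecules and given in electronic energy, in the gas phase, at ωB97M-V/def2-TZVP//B3LYP-D3(BJ)/def2-SVP. Set the two paths side by side: the barrier in electronic energy above the separated molecules at ωB97M-V/def2-TZVP//B3LYP-D3(BJ)/def2-SVP in the gas phase on path 1, 0.7 kcal/mol, and that on path 2, 0.7 kcal/mol, are about the same. And the gap between them? The barrier in electronic energy above the separated molecules at ωB97M-V/def2-TZVP//B3LYP-D3(BJ)/def2-SVP in the gas phase of path 2 and that of path 1 lie 0.0 kcal/mol apart, which counts as about the same. Which path do you write down, then? Path 2 and path 1 lie too close to name a winner.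

Now look inside the two saddle points, one question at a time. Start with the carbons that come from the ylide: the two paths are about the same in the charge on C5 and the charge on C7, all at the transition state. Then turn to the alkyne carbons, which meet different partners on the two paths. On path 1 they carry -0.07 e on C4 at the transition state of path 1 and -0.12 e on C6. On path 2 they carry -0.07 e on C4 at the transition state of path 2 and -0.13 e on C6.

Does one new bond run ahead on either path? At the transition state of path 1, C5-C4 and C7-C6 are about equally far along, and C7-C4 and C5-C6 are about equally far along at the transition state of path 2. And where do the saddle points stand on the way from the starting molecules to the ring? The transition state is early in both paths.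

What about the other side of the pass, the two products? The reaction energy in electronic energy between the separate, relaxed molecules of the two sides at ωB97M-V/def2-TZVP//B3LYP-D3(BJ)/def2-SVP in the gas phase on path 1, -86.8 kcal/mol, and that on path 2, -86.7 kcal/mol, are about the same. Finally, the method that built the geometries has barriers of its own: the barrier in electronic energy above the separated molecules at B3LYP-D3(BJ)/def2-SVP in the gas phase on path 1, -2.2 kcal/mol, and that on path 2, -2.4 kcal/mol, are about the same.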